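Which bonds have to be made and broken, by atom label, in `C=[C:6](C)[CH:4](C)[C:1](=O)[NH:9]N>>C[CH:4]=[C:1]=O.C=[C:6](C)[NH:9]N`? What changes in this step is this: a carbon-nitrogen bond forms, a carbon-carbon bond breaks, a carbon-nitrogen bond breaks and a carbon-carbon single bond becomes a double bond; the class of this step holds steps that start from one molecule, taken from two public data sets and computed anew, that share one pattern of such changes with it. The sorting looks at the changing bonds and at which of them share an atom, at nothing beyond in the molecule; the members hold up to 10 non-hydrogen atoms.

The bond to be made is N9-C6; the bonds to be broken are C4-C6 and N9-C1, and C4-C1 rises to a double bond. The reactant `C=[C:6](C)[CH:4](C)[C:1](=O)[NH:9]N` is a hydrazide. C1 is its carbonyl carbon, bonded to oxygen, to C4 and to N9. N9 carries one hydrogen and a terminal amino group. C4 is a saturated carbon that carries one hydrogen and a methyl group and is bonded to C6. C6 is an alkene carbon with a methyl group and a methylene end joined to it by the double bond. In this molecule C1 and C4 stand between N9 and C6. At the saddle point the reacting atoms C1, C4, C6 and N9 form a ring of four atoms. The one molecule comes apart into two. In the ketene `C[CH:4]=[C:1]=O` the new feature is the double bond C4-C1: C1 now bears two double bonds, one to C4 and one to oxygen. In `C=[C:6](C)[NH:9]N` the new feature is the N9-C6 bond: the alkene carbon C6 now bears N9 in the place of C4, and N9 bears C6 in the place of C1.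

Geometries from B3LYP-D3(BJ)/def2-SVP; on them electronic energies in the gas phase, barriers from the minimum at the reactant end of the path. From B3LYP/def2-SVP to B3LYP-D3(BJ)/def2-SVP this step's barrier goes from 90.6 kcal/mol to 89.1 kcal/mol: by -1.5 kcal/mol. The 419 steps of its class computed alike show -0.5 kcal/mol in the median for that change, eight of ten between -1.5 kcal/mol and +0.1 kcal/mol: this step lies at the lower edge of that span. The class's median move, -0.5 kcal/mol, is small: what counts on a next step of this class computed alike is the allowance: the barrier at B3LYP/def2-SVP with the median added came within 1.0 kcal/mol of the barrier at B3LYP-D3(BJ)/def2-SVP in eight of ten or more of these steps. For this step the sum of 90.6 kcal/mol and the median is 90.1 kcal/mol; the barrier at B3LYP-D3(BJ)/def2-SVP is 89.1 kcal/mol, 1.0 kcal/mol away, within the allowance; without the median the distance is 1.5 kcal/mol. This step belongs to the 419 steps counted.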